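In `C[n:9]1[n:8][n:3][c:1](-c2ccccc2C(F)(F)F)[n:6]1>>C[N-:9][N+:6]#[C:1]c1ccccc1C(F)(F)F.[N:8]#[N:3]`, the bonds that have to be broken are C1-N3 and N9-N8, and no pair of atoms apart on the left-hand side is newly bonded on the right-hand side. As drawn, from left to right, this step is a loss of dinitrogen from a 2-substituted tetrazole to a nitrile imine. The reactant, `C[n:9]1[n:8][n:3][c:1](-c2ccccc2C(F)(F)F)[n:6]1`, is a single neutral molecule built on a five-membered ring of four nitrogen atoms and one carbon atom. Its ring runs through N9, N8, N3, C1 and N6, and N6 is bonded back to N9. A methyl group is attached to N9. C1 carries a phenyl ring through one of that ring's carbon atoms, and the neighbouring carbon of the phenyl ring bears a trifluoromethyl group. N8, N3 and N6 carry no substituent. The reactant is drawn without formal charges. Loss of C1-N3 and N9-N8 opens the five-membered ring at two places and divides it into two pieces, one of them made of N8 and N3 alone. That piece is dinitrogen, `[N:8]#[N:3]`, a neutral diatomic molecule, and N8-N3 is drawn in it as a triple bond. The other product, `C[N-:9][N+:6]#[C:1]c1ccccc1C(F)(F)F`, is an open chain in which N9 is joined to N6 and N6 is joined to C1. C1-N6 is drawn in this chain as a triple bond. The chain bears a formal negative charge on N9 and a formal positive charge on N6, and these two charges cancel to give a neutral molecule. Both levels are run on one set of geometries, from B3LYP-D3(BJ)/def2-SVP; all energies are electronic energies in the gas phase; reaction energies are differences between the separate, relaxed molecules of the two sides. For this step the calculation gives a reaction energy of 23.5 kcal/mol at B3LYP-D3(BJ)/def2-SVP and of 16.6 kcal/mol at B3LYP-D3(BJ)/def2-TZVP: a shift of -6.9 kcal/mol. For this class (274 counted steps), shifts run from -7.6 kcal/mol to -6.4 kcal/mol in eight cases of ten, with a median of -7.1 kcal/mol; this step, one of those counted, lies inside that span. Given a further step of the class, take 7.1 kcal/mol off the value at B3LYP-D3(BJ)/def2-SVP, and the result estimates that step's reaction energy at B3LYP-D3(BJ)/def2-TZVP; 0.7 kcal/mol is the margin, that span's farthest reach from its median; the margin tells how well the one level can stand in for the other in this class, not how accurate either is. Applied to this step, the rule turns 23.5 kcal/mol into 16.4 kcal/mol (less 7.1 kcal/mol); the calculation at B3LYP-D3(BJ)/def2-TZVP has 16.6 kcal/mol, 0.2 kcal/mol away, inside the margin.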